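`C[SiH2:8][C:3](C)=[O:7]`

Start with what sits on the reacting atoms, before you think about any mechanism. On C3 you find a methyl group, a double bond to O7, and Si8. Si8 carries a methyl group and two hydrogens. Here is the step as drawn: `C[SiH2:8][C:3](C)=[O:7]>>C[SiH2:8][O:7][C:3]C`. As drawn, from left to right, this step is a 1,2-shift of silicon from carbon to oxygen in an acylsilane.

Now read the two sides against each other. Si8-O7 forms and Si8-C3 breaks. C3-O7 drops to a single bond, and on the right C3 keeps only its methyl group and O7.

What would you expect from these structures alone? The forecaster pictured Si8 bridging C3 and O7 on the way across. It reasoned that the oxygen lone pairs should reach silicon in that bridge. The forecaster expected the product, with its divalent carbon, to lie uphill of the reactant. It concluded that the transition state should resemble that product and be late. The forecaster argued that the loss of the one silicon bond and the gain of the other would be coupled through the same bridging geometry. It expected the two to change together. It also expected a single concerted stage, with no intermediate hidden on the way. Finally, the forecaster guessed a value for the barrier.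

Time to follow the path. For the energies to come, barriers are counted from the minimum at the reactant end of the path; unless something else is named they are given in electronic energy, in the gas phase, at B3LYP-D3(BJ)/def2-SVP. For the bonds, bond orders are Wiberg bond orders in the IAO basis and charges are IAO charges.

Look at Si8 and its two partners, O7 and C3. 4% into the stretch of the path in which the bonds change, the electronic energy at B3LYP-D3(BJ)/def2-SVP in the gas phase stands at 26.2 kcal/mol above the minimum at the reactant end of the path; Si8-O7 is 2.16 Å long (bond order 0.13), Si8-C3 is 1.91 Å long (0.81).

Where does the transition state lie? The transition state lies at 48% of the stretch of the path in which the bonds change. The blind forecast that the transition state would be late does not hold: the two forming and breaking bonds have made 56% of their change in bond order at the transition state, on average: by that measure (under 40% early, over 60% late) it is central; where it lies on the way, in per cent of the stretch, is another measure.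

At what point of the stretch is each bond half changed? Si8-O7 is half changed at 37% of the stretch of the path in which the bonds change. Si8-C3 is half changed at 48% of that stretch. The blind forecast that the two bonds would change together along the path has the numbers leaning against it: they put Si8-O7 ahead, though not by enough on every measure for a firm call.

How high is the climb? The calculation gives a barrier in electronic energy above the minimum at the reactant end of the path at ωB97M-V/def2-TZVP//B3LYP-D3(BJ)/def2-SVP in the gas phase that comes to 29.5 kcal/mol. The path's own figure is a barrier in electronic energy above the minimum at the reactant end of the path at B3LYP-D3(BJ)/def2-SVP in the gas phase that comes to 36.3 kcal/mol. The blind forecast of 28.0 kcal/mol for the barrier in electronic energy above the minimum at the reactant end of the path at B3LYP-D3(BJ)/def2-SVP in the gas phase came out 8.3 kcal/mol too low.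

Go on to the close of the stretch and look at Si8 again, between O7 and C3. 100% into the stretch of the path in which the bonds change, the electronic energy at B3LYP-D3(BJ)/def2-SVP in the gas phase stands at 33.0 kcal/mol above the minimum at the reactant end of the path; Si8-O7 is 1.75 Å long (bond order 0.64), Si8-C3 is 2.43 Å long (0.12). The calculation finds a 32.5 kcal/mol reaction energy in electronic energy between the minima at the two ends of the path at B3LYP-D3(BJ)/def2-SVP in the gas phase.

What shape does the whole path take? The blind forecast that the path would run in one stage holds: the path runs in one stage.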